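Trust nothing yet but the drawing: `F[C:1]([CH2:8][C@H:3](c1ccccc1)[CH:2]=[CH2:9])=[CH2:7]>>F[C:1](=[CH2:8])[CH2:7][CH2:9]/[CH:2]=[CH:3]\c1ccccc1`. A phenyl group sits on C3 and a fluorine on C1. C3 is joined to C8 and to C2. C1 carries a double bond to C7, and C2 carries one to C9. What must happen can be read off the two sides: C3-C8 breaks and a new bond C9-C7 closes, C2-C3 and C8-C1 each rise to a double bond, and C9-C2 and C1-C7 each drop to a single bond. The step drawn here, read from left to right, is a Cope rearrangement. The transition state on this path is a boat, with the reacting atoms in a ring of six.

What could the two substituents do? The forecaster reasoned that the phenyl group on C3 would stabilize the allylic character building there as C3-C8 loosened, and that the barrier would come out beneath that of an unsubstituted diene. It supposed that the fluorine on C1 should stabilize the allylic fragment in the same sense, which is probably mistaken, since C1 is the middle carbon of its allyl unit, where the nonbonding orbital has a node. The forecaster concluded that C3-C8 would change before C9-C7. It pictured one passage with one transition state and no intermediate. It judged that the boat would carry an eclipsing penalty, and that the phenyl group and the fluorine would win back part of it. The transition state would be central.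

Those are claims, and claims need testing against numbers, so the terms come first. What follows is electronic energy at B3LYP-D3(BJ)/def2-SVP in the gas phase, with each barrier counted from the minimum at the reactant end of the path, wherever nothing else is named. For the bonds, by bond order is meant the Wiberg bond order in the IAO basis, by charge the IAO charge.

How long are C9-C7 and C3-C8 near the start of the stretch? 4% into the stretch of the path in which the bonds change, the electronic energy at B3LYP-D3(BJ)/def2-SVP in the gas phase stands at 18.8 kcal/mol above the minimum at the reactant end of the path; C9-C7 is 2.71 Å long (bond order 0.03), C3-C8 is 1.68 Å long (0.88).

Where on the way does the transition state stand? The transition state lies at 50% of the stretch of the path in which the bonds change.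

Which of the two bonds stands further along at that point? At the transition state, C3-C8 is further along than C9-C7.

And how high is that saddle? The calculation gives a barrier that comes to 45.4 kcal/mol in electronic energy above the minimum at the reactant end of the path at ωB97M-V/def2-TZVP//B3LYP-D3(BJ)/def2-SVP in the gas phase. Beside it stands a barrier that comes to 37.5 kcal/mol in electronic energy above the minimum at the reactant end of the path at B3LYP-D3(BJ)/def2-SVP in the gas phase. The blind forecast of 38.0 kcal/mol for the barrier in electronic energy above the minimum at the reactant end of the path at B3LYP-D3(BJ)/def2-SVP in the gas phase was 0.5 kcal/mol too high, which counts as a hit.

As to position, the blind forecast that the transition state would be central holds: the two forming and breaking bonds have made 48% of their change in bond order at the transition state, on average: by that measure (under 40% early, over 60% late) it is central; where it lies on the way, in per cent of the stretch, is another measure. The blind forecast that the path would run in one stage holds: the path has a single stage.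

At what point of the stretch is each bond half changed? C3-C8 is half changed at 43% of the stretch of the path in which the bonds change, and C9-C7 is half changed at 60% of that stretch. The blind forecast that C3-C8 would change before C9-C7 along the path has the numbers leaning its way: they put C3-C8 ahead, though not by enough on every measure for a firm call.

What remains of C3-C8, and what has become of C9-C7, close to the far edge of the stretch? 97% into the stretch of the path in which the bonds change, the electronic energy at B3LYP-D3(BJ)/def2-SVP in the gas phase stands at 15.0 kcal/mol above the minimum at the reactant end of the path; C9-C7 is 1.68 Å long (bond order 0.90), C3-C8 is 2.68 Å long (0.03). At 97% of that stretch the path is not yet at its end: the energy there lies 17.9 kcal/mol above the minimum at the product end of the path. The step has a reaction energy of -2.9 kcal/mol in electronic energy between the minima at the two ends of the path at B3LYP-D3(BJ)/def2-SVP in the gas phase.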